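The reaction as drawn, `O=[C:4]=[CH2:9].COC[C:1]#[CH:6]>>COC[C:1]1=[CH:6][CH2:9][C:4]1=O`, puts a doubly bonded oxygen on C4, two hydrogens on C9, one hydrogen on C6 and a methoxymethyl group on C1. The step drawn here, read from left to right, is a [2+2] cycloaddition of a ketene with an alkyne to a cyclobutenone.

What is each molecule? The ketene `[CH2:9]=[C:4]=O` is a chain of three atoms, C9, C4 and oxygen, joined by two double bonds. C9 is its methylene end, and C4 carries no hydrogen. The alkyne `[CH:6]#[C:1]COC` has the triple bond C1-C6 at the end of its chain, so C6 is a terminal carbon with its hydrogen. The methoxymethyl group is attached to C1 through its methylene carbon, and the ether oxygen beyond that carbon bears a methyl group.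

Which bonds change? Two bonds form, and each joins one molecule to the other. C9-C6 forms between the methylene end of the ketene and the terminal carbon of the alkyne. C4-C1 forms between the carbonyl carbon of the ketene and the substituted carbon of the alkyne. No bond breaks. C9-C4 drops to a single bond, and C1-C6 drops to a double bond. The carbon-oxygen double bond on C4 stands on both sides of the reaction as drawn.

What is new in the product? The product `COC[C:1]1=[CH:6][CH2:9][C:4]1=O` has a four-membered ring of carbon atoms with one carbon-carbon double bond in it. C4 is now a ring ketone carbon bonded to C1 and C9. C1 bears the methoxymethyl group and is doubly bonded to C6, which keeps its hydrogen. C9 is a ring methylene between C6 and C4.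

Both barriers are electronic energies in the gas phase, counted from the separated molecules, on geometries from B3LYP-D3(BJ)/def2-SVP. At B3LYP-D3(BJ)/def2-SVP this step's barrier is 23.4 kcal/mol, at B3LYP-D3(BJ)/def2-TZVP 26.5 kcal/mol: a move by +3.1 kcal/mol. Eight of ten of the 33 steps of its class computed alike show a move between +2.2 kcal/mol and +3.8 kcal/mol, with a median of +2.9 kcal/mol: this step lies inside that span. Add the class's median to a barrier at B3LYP-D3(BJ)/def2-SVP: in eight of ten or more of these steps the sum lay within 0.9 kcal/mol of the barrier at B3LYP-D3(BJ)/def2-TZVP; on a next step of the class allow for as much. For this step too the sum came within the allowance: 26.3 kcal/mol, 0.2 kcal/mol from its barrier at B3LYP-D3(BJ)/def2-TZVP; taken as it is, the barrier at B3LYP-D3(BJ)/def2-SVP misses that at B3LYP-D3(BJ)/def2-TZVP by 3.1 kcal/mol; this step is itself among the 33 steps counted.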